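`COC(=O)[C:4]#[N+:2][N-:5]C.FC(F)(F)C[C:9]#[CH:7]`

We have two bonds to make, C4-C9 and N5-C7, in `COC(=O)[C:4]#[N+:2][N-:5]C.FC(F)(F)C[C:9]#[CH:7]>>COC(=O)[c:4]1[n:2][n:5](C)[cH:7][c:9]1CC(F)(F)F`. Nothing has to break outright as drawn: C4-N2 and C9-C7 are triple bonds on the left and stay on as bonds of the ring on the right. As drawn, from left to right, this step is a 1,3-dipolar cycloaddition of a nitrile imine to an alkyne.

Let us read the drawing slowly. C4 carries the ester group and is joined to N2, N2 is joined to N5, and N5 carries a methyl group. On the partner, C7 is the end carbon with its hydrogen, and C9 carries the methylene group with the trifluoromethyl group behind it. C4 goes to C9 and N5 goes to C7, so the product holds a ring of five atoms. In the calculation, the reacting atoms also form a ring of five atoms at the saddle point.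

The level is B3LYP-D3(BJ)/def2-SVP in the gas phase, the energies are given in electronic energy and a barrier is counted from the complex of the two partners, unless something else is named. The saddle point and the minima on both sides are optimised at B3LYP-D3(BJ)/def2-SVP, and each other level is a single point on those geometries. What does a change of level do to the barrier of this one step? How high is the barrier at each level? And what becomes of the reaction energy?

We take the shifts in turn, and the dispersion term comes up straight away. At B3LYP-D3(BJ)/def2-SVP, in electronic energy, the D3(BJ) dispersion term moves the barrier, counted from the complex of the two partners, by 0.9 kcal/mol: the two values count as about the same. Now we keep the dispersion term and turn to the other basis set: from B3LYP-D3(BJ)/def2-SVP to B3LYP-D3(BJ)/6-31G(d)//B3LYP-D3(BJ)/def2-SVP the barrier, counted from the complex of the two partners, falls by 1.2 kcal/mol; both barriers are in electronic energy in the gas phase. On that same basis set we leave the dispersion term out: from B3LYP-D3(BJ)/def2-SVP to B3LYP/6-31G(d)//B3LYP-D3(BJ)/def2-SVP the barrier, counted from the complex of the two partners, moves by 0.3 kcal/mol: the two values count as about the same; both barriers are in electronic energy in the gas phase. Another name comes onto the board next: from B3LYP-D3(BJ)/def2-SVP to M06-2X/6-31G(d)//B3LYP-D3(BJ)/def2-SVP the barrier, counted from the complex of the two partners, moves by 1.0 kcal/mol: the two values count as about the same; both barriers are in electronic energy in the gas phase.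

Now the barriers themselves, in the same order. The board starts with a barrier that comes to 13.4 kcal/mol in electronic energy above the complex of the two partners at B3LYP-D3(BJ)/def2-SVP in the gas phase. Beside it we write a barrier that comes to 14.3 kcal/mol in electronic energy above the complex of the two partners at B3LYP/def2-SVP//B3LYP-D3(BJ)/def2-SVP in the gas phase. The next entry is a barrier that comes to 12.2 kcal/mol in electronic energy above the complex of the two partners at B3LYP-D3(BJ)/6-31G(d)//B3LYP-D3(BJ)/def2-SVP in the gas phase. Then we have a barrier that comes to 13.1 kcal/mol in electronic energy above the complex of the two partners at B3LYP/6-31G(d)//B3LYP-D3(BJ)/def2-SVP in the gas phase. The calculation continues with a barrier that comes to 14.4 kcal/mol in electronic energy above the complex of the two partners at M06-2X/6-31G(d)//B3LYP-D3(BJ)/def2-SVP in the gas phase. The remaining level gives a barrier that comes to 12.4 kcal/mol in electronic energy above the complex of the two partners at PBE0-D3(BJ)/def2-SVP//B3LYP-D3(BJ)/def2-SVP in the gas phase.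

Now the reaction energies, level by level in that order. We start with a -106.5 kcal/mol reaction energy in electronic energy between the minima at the two ends of the path at B3LYP-D3(BJ)/def2-SVP in the gas phase and write beside it a -104.8 kcal/mol reaction energy in electronic energy between the minima at the two ends of the path at B3LYP/def2-SVP//B3LYP-D3(BJ)/def2-SVP in the gas phase. The next pair on the board is a -106.9 kcal/mol reaction energy in electronic energy between the minima at the two ends of the path at B3LYP-D3(BJ)/6-31G(d)//B3LYP-D3(BJ)/def2-SVP in the gas phase and a -105.2 kcal/mol reaction energy in electronic energy between the minima at the two ends of the path at B3LYP/6-31G(d)//B3LYP-D3(BJ)/def2-SVP in the gas phase. The calculation closes the column with a -114.2 kcal/mol reaction energy in electronic energy between the minima at the two ends of the path at M06-2X/6-31G(d)//B3LYP-D3(BJ)/def2-SVP in the gas phase and a -118.4 kcal/mol reaction energy in electronic energy between the minima at the two ends of the path at PBE0-D3(BJ)/def2-SVP//B3LYP-D3(BJ)/def2-SVP in the gas phase. Outside that comparison, ωB97M-V/def2-TZVP, which benchmarks usually find more accurate, gives this step a reaction energy of -110.9 kcal/mol on the same geometries.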